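Two bonds have to be made in `COC(=O)[c:5]1[n:10][n:8][cH:9][n:11][n:1]1.c1csc([C:4]#[CH:3])c1>>COC(=O)[C@:5]12[N:10]=[N:8][C@H:9]([N:11]=[N:1]1)[CH:3]=[C:4]2c1cccs1`, C5-C4 and C9-C3, and none has to be broken outright. As drawn, from left to right, this step is a Diels-Alder reaction of an azine with an alkyne.

The azine is `COC(=O)[c:5]1[n:10][n:8][cH:9][n:11][n:1]1`, a six-membered ring of four nitrogen atoms and two carbon atoms, in which the nitrogens stand in two adjacent pairs, N10 with N8 and N1 with N11. C5 and C9 lie opposite each other across this ring, each flanked by one nitrogen of each pair: C5 by N1 and N10, C9 by N8 and N11. C5 carries a methyl ester group, attached through its carbonyl carbon, and C9 carries a hydrogen. The alkyne is `[CH:3]#[C:4]c1cccs1`, a terminal one: C4 carries a thiophene ring, attached at a carbon next to sulfur, and C3 carries a hydrogen. The labels pair the alkyne carbons with the ring carbons: C4, with the thiophene ring, is joined to C5, with the ester group, and C3 is joined to C9.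

Within the azine, C5-N1, C5-N10, N11-C9 and N8-C9 drop to single bonds, and N1-N11 and N10-N8 rise to double bonds. C4-C3, a triple bond in the alkyne, is a double bond in the product. That product, `COC(=O)[C@:5]12[N:1]=[N:11][C@H:9]([CH:3]=[C:4]1c1cccs1)[N:8]=[N:10]2`, is bicyclic: C5 and C9 are bridgeheads, linked by three bridges of two atoms each, and C5 bears the ester group, C9 its hydrogen.

B3LYP-D3(BJ)/def2-SVP for energies, geometries and harmonic frequencies alike, ideal gases at 298.15 K and 1 atm each; in this class two molecules meet at the saddle point, and barriers count from the separated molecules. Three terms lead from the electronic barrier to the free energy of activation: zero-point energy, thermal enthalpy, and minus the temperature times the entropy, each as a change. This step's barrier is 6.2 kcal/mol in electronic energy and 21.5 kcal/mol in free energy: a correction of +15.3 kcal/mol. The entropy term alone comes to +15.0 kcal/mol: at the saddle point two molecules move as one unit, and free motion has turned into vibration. With 182 of the class's steps counted the median correction is +14.5 kcal/mol; four in five range from +12.5 kcal/mol to +16.4 kcal/mol; the step told here lies inside that range. With only the electronic barrier of a further step in hand: add 14.5 kcal/mol, keep 2.0 kcal/mol as margin; at least four of five counted steps lay inside. Applied here the rule yields 20.7 kcal/mol, the calculation 21.5 kcal/mol; that leaves 0.8 kcal/mol, which is inside the margin. B3LYP-D3(BJ)/def2-SVP puts this step's electronic barrier too low: on the same geometries ωB97M-V/def2-TZVP gives 14.4 kcal/mol.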